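What does somebody see who has only `CC(N)[C:1](=O)[CH2:6][CH2:2][NH2:4]>>CC(N)[C:1](=O)[NH2:4].[CH2:6]=[CH2:2]` to go on? The forecaster pictured the four atoms C1, C6, C2 and N4 drawn up into a tight four-membered ring. It reasoned that the amino nitrogen sits on the carbon beta to the ketone, so that no roomier arrangement would let nitrogen reach the carbonyl carbon and release an alkene. The forecaster expected poor orbital overlap in such a ring, and it expected the two methylene carbons to suffer in their angles while they rehybridise toward a double bond. The forecaster thought that the carbonyl carbon would help slightly as an electrophile. It reasoned that the alpha-amino group and the methyl group would act as spectators. With nothing to accelerate a fragmentation of this four-centre kind, the barrier should be that of its kind. On the look of the saddle point the forecaster argued from balance: the gains of the products should roughly offset the bonds given up, and three bonds would have to reorganise in one ring, so the transition state should be central. From that the forecaster inferred that the new bond to nitrogen would still be long and that the carbon-carbon bond to the carbonyl group would be stretched by a similar measure.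

What can be read off the drawing without any such reasoning? The reactant `CC(N)[C:1](=O)[CH2:6][CH2:2][NH2:4]` holds a chain from the carbonyl carbon through two methylene groups to a terminal amino group. On the product side stand `CC(N)[C:1](=O)[NH2:4]` and `[CH2:6]=[CH2:2]`. C1-N4 forms. C6-C1 breaks, and C2-N4 breaks. C6-C2 rises to a double bond. The reacting atoms make a ring of four at the transition state.

Before any number is believed, one has to know where it comes from and what kind it is.

The energies are electronic energies at B3LYP-D3/TZVP in the gas phase, each side as the set optimised it, each molecule on its own: the energies and the saddle point come from the RGD1 data set, which assigned the saddle point to this reaction with a trained classifier and reports no path followed from it at a DFT level. Ours are the bond orders (Wiberg, IAO basis) and the IAO charges, at B3LYP-D3(BJ)/def2-SVP on the set's geometries.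

The geometry comes before the energies. How close has nitrogen come to the carbonyl carbon? The optimised saddle point has a C1-N4 distance of 1.57 Å at the transition state. On that distance, the forecast of 1.95 Å for C1-N4 was 0.38 Å too long. What of the carbon-carbon bond that has to be given up? Here the structure shows a C6-C1 distance of 1.95 Å. The forecast of 2.05 Å for C6-C1 was 0.10 Å too long, which counts as a hit. The remaining bond of the ring that breaks appears with a C2-N4 distance of 1.97 Å.

A length alone says little on how much of a bond is there, and for that the bond orders have to be asked. They show C1-N4 with a bond order of 0.81, and for the two breaking bonds the bond order of C6-C1 at the transition state, 0.46, and that of C2-N4, 0.46, are about the same. The bond between the methylene carbons appears as C6-C2 with a bond order of 1.31 at the transition state.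

How do these values stand against each bond's whole change between reactant and products? For the new bond, C1-N4 stands at 66% of its change in bond order. For the other two, C6-C1 stands at 52% of its change in bond order, and C2-N4 stands at 56% of its change in bond order. Averaged, the three forming and breaking bonds have made 58% of their change in bond order on average, and the analysis assigns a synchronicity of 0.93 at the transition state. That brings up the place of the saddle point between the two sides: the blind forecast that the transition state would be central holds: the transition state is central.

Only the energies are left. What separates the two sides? In the calculation it is a 2.8 kcal/mol reaction energy. How high is the way back? The amide and ethylene face a 57.5 kcal/mol reverse barrier above the separate products. And how high is the forward climb? It comes out as a 60.4 kcal/mol barrier above the reactant. Against that figure, the blind forecast of 58.0 kcal/mol for the barrier was 2.4 kcal/mol too low.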